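`c1nc(N2CCCC2)nc2c1CN(Cc1c[c:5]([I:6])cs1)CC2.[Cu:2]<-1([N:3]2CCCC2=[O:4])<-[NH:1](CC[NH]1C)C`

Nitrogen donors sit next to Cu2 in the step `c1nc(N2CCCC2)nc2c1CN(Cc1c[c:5]([I:6])cs1)CC2.[Cu:2]<-1([N:3]2CCCC2=[O:4])<-[NH:1](CC[NH]1C)C>>[Cu:2]<-1([c:5]2csc(c2)CN2Cc3c(nc(nc3)N3CCCC3)CC2)(<-[NH](CC[NH:1]1C)C)([I:6])[N:3]1C(CCC1)=[O:4]`. The ligands on Cu2 at the start include dimethylethylenediamine and a deprotonated pyrrolidinone. N3 belongs to the lactam ring, with O4 as its carbonyl oxygen, and H1 sits on a diamine nitrogen. C5 is a thiophene ring carbon bearing I6, and a methylene link joins that ring to the nitrogen of a tetrahydropyridine fused to a pyrimidine with a pyrrolidine substituent. The two drawn molecules lie together as one complex at the start. The aryl halide is not yet bound to Cu2 at the start, and its approach is part of the climb. What happens here is the cleavage of an aryl-halogen bond at a neutral copper complex, an oxidative addition. By the drawing, Cu2-C5 and Cu2-I6 form while C5-I6 breaks. The neural network potential OrbMol v2 provided both energies and geometries. All three points were computed with paired spins, as a singlet.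

The forecaster saw the structures, the type of step, the method and a remark on the start, but no number. The forecaster read the start as a low-valent, closed-shell copper, made about as electron-rich as such a centre gets by the anionic nitrogen N3 and the chelating diamine, and took that to favour a concerted insertion into C5-I6. Copper's tightly held d shell resisted giving up further electrons, however, and the step was judged costly and uphill. The thiophene, moderately electron-rich and without a strong acceptor, offered little stabilisation to incoming charge, although the weak carbon-iodine bond helped, and the remote amine side chain was thought to add only a small inductive pull. Dispersion and a weak contact from the diamine's nitrogen-hydrogen bonds were taken to stabilise the starting minimum a little, raising the barrier measured from it, and unstabilised charge separation at the saddle in the gas phase pushed the estimate upward again. The crowded product seemed only weakly stabilised, with the strong copper-carbon and copper-iodine bonds partly repaying the broken bond, and a small reverse barrier was foreseen. A late saddle was pictured, with the copper-carbon bond almost formed and the carbon-iodine bond well stretched.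

The calculation follows the path from the complex through the saddle point to a copper centre carrying C5, I6, N3 and the diamine nitrogens. C5-I6 is 2.08 Å before the step, 2.41 Å at the transition state and 3.00 Å after the step. The guess of 2.42 Å for C5-I6 at the saddle ended up 0.01 Å too long. Cu2-C5 is 2.03 Å at the saddle point and 1.90 Å after the step. On Cu2-C5 at the transition state the forecaster offered 2.00 Å, which is 0.03 Å too short. At the saddle point Cu2-I6 is 2.51 Å, after the step 2.49 Å. The angle C5-Cu2-I6 passes from 63° at the saddle point to 85° after the step. At the saddle point the angle N3-Cu2-C5 is 95°, after the step 85°. At the transition state Cu2-N3 is 2.00 Å, after the step 1.94 Å. OrbMol v2 was fitted to ωB97M-V/def2-TZVPD; a small network trained at this level on like steps corrected the electronic energies. The contact H1···O4 moves from 2.0 Å through 1.9 Å in the transition state to 2.0 Å. Energies are gas-phase electronic energy, measured from the starting minimum, unless noted. The step carries an activation barrier of 12.2 kcal/mol in electronic energy. Only one starting arrangement and conformer of the partners was followed. For the barrier in electronic energy the guess was 26.0 kcal/mol, 13.8 kcal/mol too high. The step ends 9.1 kcal/mol above its start in electronic energy. The guess for the end minus the start in electronic energy, 11.0 kcal/mol, ended up 1.9 kcal/mol too high. The thermal profile shows a free energy barrier of 12.1 kcal/mol at 298 K and one atmosphere (Grimme's treatment of low modes). The correction enters the electronic energy only, and the thermal terms are the potential's own. In free energy at 298 K, end minus start is 9.0 kcal/mol. At the end of this step one nitrogen of the chelating ligand is held only loosely by copper.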